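A forecaster of this step could see the structures, the bonds that change, the level, the medium and what was asked. No number of the calculation was in view. The step as drawn is `CC(=O)[N:4]=[S@@:6](c1ccccc1)[CH2:1][C:9]([N+](=O)[O-])=[CH2:8]>>CC(=O)[N:4]([CH2:8][C:9]([N+](=O)[O-])=[CH2:1])[S:6]c1ccccc1`. As drawn, from left to right, this step is a [2,3] rearrangement of an allyl sulfilimine to an N-allyl sulfenamide.

In the reactant, S6 carries a phenyl group, a double bond to N4 and the methylene carbon C1. N4 bears an acetyl group. C1 is joined to C9, which holds a nitro group and a double bond to the terminal methylene carbon C8. In the product, N4 holds the acetyl group, the sulfur S6 with its phenyl group, and C8. C1 is now the terminal methylene carbon, doubly bonded to C9, and the nitro group stays on C9. The drawing names what must change: C8-N4 forms and C1-S6 breaks. C8-C9 and N4-S6 each drop to a single bond and C9-C1 rises to a double bond.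

From these structures the forecaster reasoned that the nitro group on C9 would pull electron density out of the allyl fragment. It reasoned that the allyl portion would carry some cationic character as C1-S6 stretched. A strongly withdrawing group on the central carbon should then disfavour the bond breaking and should push the barrier somewhat above that of a plain allyl sulfilimine. The forecaster mistakenly thought that the nitro group would also add thermodynamic pull through conjugation with the terminal alkene of the product, but the reactant already has the same conjugation. A value for the barrier was guessed from these two presumed effects. For the lengths, the forecaster reasoned that the long bonds and soft orbitals of sulfur would allow C1-S6 to stretch readily. C8-N4 was expected to be still forming at the saddle point, and a distance was guessed for each of the two bonds. On the look of the transition state, the forecaster judged that bond breaking would be well advanced and that the new bond would be only partly made. It assumed an exergonic step overall and concluded that the transition state would be central.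

The computed geometries come bond by bond. The path takes the breaking bond from C1-S6 at 1.90 Å at the reactant end of the path to C1-S6 at 2.19 Å at the transition state. The forecast of 2.45 Å for C1-S6 is 0.26 Å longer than the calculated value. At the forming end, the optimised saddle point has C8-N4 at 2.13 Å. The forecast of 2.20 Å for C8-N4 is 0.07 Å longer than the calculated value and counts as a hit. The path closes with C8-N4 at 1.46 Å at the product end of the path.

How far have the bonds come at the saddle point? Bond orders are Wiberg bond orders in the IAO basis and charges are IAO charges, at B3LYP-D3(BJ)/def2-SVP. Along the path the bonds change in one stage. The saddle point holds a C8-N4 bond order of 0.38 at the transition state and a C1-S6 bond order of 0.55. In the allyl frame stand a C8-C9 bond order of 1.44 and a C9-C1 bond order of 1.29. Set against both ends of the path, C8-N4 has made 36% of its change in bond order, and C1-S6 has made 32% of its change in bond order. On average the two forming and breaking bonds stand at 34% of their change in bond order. The blind forecast that the transition state would be central does not hold: this is an early transition state.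

The charges of the reacting atoms can be read pair by pair. The sulfur atom shows 0.86 e on S6 at the reactant end of the path and 0.68 e on S6 at the transition state. The nitrogen atom shows -0.67 e on N4 at the reactant end of the path and -0.56 e on N4 at the transition state. The allyl end that leaves sulfur shows -0.36 e on C1 at the reactant end of the path and -0.27 e on C1 at the transition state. The allyl end that meets nitrogen shows -0.23 e on C8 at the reactant end of the path and -0.18 e on C8 at the transition state.

Energies come last, and their setting needs naming. The setting, unless another is named: free energy (low modes after Grimme, 1 atm), ωB97X-D/def2-TZVP//B3LYP-D3(BJ)/def2-SVP, the gas phase, with a barrier measured from the reactant at its lowest located minimum. The step as a whole carries a -21.3 kcal/mol reaction energy at ωB97X-D/def2-TZVP//B3LYP-D3(BJ)/def2-SVP in the gas phase, in free energy (low modes after Grimme, 1 atm), between the reactant and the product, each at its lowest located minimum. Continuum media offer a further view of the climb. For a first medium, the barrier, counted from the reactant at its lowest located minimum, falls by 2.3 kcal/mol on the way from the gas phase into the SMD (solvation model based on density) continuum model of acetonitrile, at B3LYP-D3(BJ)/def2-SVP, in electronic energy. For a second medium, the barrier, counted from the reactant at its lowest located minimum, falls by 1.6 kcal/mol on the way from the gas phase into the SMD (solvation model based on density) continuum model of toluene, at B3LYP-D3(BJ)/def2-SVP, in electronic energy. Five levels of theory now speak to the height of the barrier itself. On the geometries optimised at B3LYP-D3(BJ)/def2-SVP, the saddle point's and those of the minima on both sides, the barrier in free energy (low modes after Grimme, 1 atm) above the reactant at its lowest located minimum in the gas phase comes to 10.2 kcal/mol at B3LYP-D3(BJ)/def2-SVP, 11.8 kcal/mol at B3LYP/6-31G(d), 13.8 kcal/mol at M06-2X/6-311+G(d,p), 14.2 kcal/mol at PBE0-D3(BJ)/def2-TZVP and 17.2 kcal/mol at ωB97X-D/def2-TZVP. The blind forecast of 23.0 kcal/mol for the barrier in free energy (low modes after Grimme, 1 atm) above the reactant at its lowest located minimum at ωB97X-D/def2-TZVP//B3LYP-D3(BJ)/def2-SVP in the gas phase lies 5.8 kcal/mol over the calculated value.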